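We put the step on the board and read it slowly: `CCC(=O)[N-:3][N+:1](C)=[CH2:4].c1coc([C:7]#[CH:8])n1>>CCC(=O)[N:3]1[N:1](C)[CH2:4][CH:8]=[C:7]1c1ncco1`. In the azomethine imine, N3 carries the formal negative charge and, bonded to it, the carbonyl carbon of a propanoyl group. Bonded to N3 stands N1, with the formal positive charge and a methyl group, and N1 is doubly bonded to C4, a methylene end. In the alkyne, C7 and C8 are the two triply bonded carbons. C8 bears the one hydrogen, and C7 bears the oxazole ring, joined through the ring carbon that lies between the oxygen and the nitrogen.

The step drawn here, read from left to right, is a 1,3-dipolar cycloaddition of an azomethine imine to an alkyne.

Now we read the drawn product. C4 is joined to C8, and N3 to C7, so a ring closes that runs through both nitrogens. Those are the two bonds that form, C4-C8 and N3-C7. C4-N1 drops to a single bond. C8-C7 is triple on the left of the arrow and double on the right. The methyl group stays on N1, the propanoyl group on N3 and the oxazole ring on C7. C4, with its two hydrogens, now sits between N1 and C8.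

What we want to know is how these changes run along the path, and for that we fix our terms. The level is B3LYP-D3(BJ)/def2-SVP in the gas phase, the energies are given in electronic energy and a barrier is counted from the complex of the two partners, unless something else is named. The bond orders are of Wiberg's kind, in the IAO basis and the charges are IAO charges.

We keep our eyes on C4 and C8, and on N3 and C7, the two pairs of atoms that the new bonds join: the point at 2% of the stretch of the path in which the bonds change has an electronic energy at B3LYP-D3(BJ)/def2-SVP in the gas phase of 6.0 kcal/mol above the complex of the two partners, with 2.66 Å for C4-C8 (bond order 0.07), 2.74 Å for N3-C7 (0.05).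

Where does the transition state lie? The transition state is reached at 26% of the stretch of the path in which the bonds change. How high does it stand? The calculation finds a barrier of 9.9 kcal/mol in electronic energy above the complex of the two partners at B3LYP-D3(BJ)/def2-SVP in the gas phase. Beside that figure stands a barrier of 12.7 kcal/mol in electronic energy above the complex of the two partners at ωB97M-V/def2-TZVP//B3LYP-D3(BJ)/def2-SVP in the gas phase.

Which of the two new bonds has come further at that saddle point? At the transition state, N3-C7 is less advanced than C4-C8. And do C4-C8 and N3-C7 change together or one after the other along the path? Along the path N3-C7 lags behind C4-C8. For each bond we can name the place: C4-C8 is half changed at 35% of the stretch of the path in which the bonds change, and N3-C7 is half changed at 68% of that stretch. The path has a single stage.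

We return to C4 and C8, and to N3 and C7: the point at 77% of the stretch of the path in which the bonds change has an electronic energy at B3LYP-D3(BJ)/def2-SVP in the gas phase of 18.7 kcal/mol below the complex of the two partners, with 1.55 Å for C4-C8 (bond order 0.95), 1.93 Å for N3-C7 (0.65). From the point at 77% of that stretch the energy has 37.4 kcal/mol yet to fall to the minimum at the product end of the path. The calculation gives the step a -56.1 kcal/mol reaction energy in electronic energy between the minima at the two ends of the path at B3LYP-D3(BJ)/def2-SVP in the gas phase.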